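Where on the path of `C1CC1[C:7]#[N+:5][O-:1].COC[CH:4]=[S:6]>>COC[C@@H:4]1[O:1][N:5]=[C:7](C2CC2)[S:6]1` does the transition state lie, and how high is the barrier?

Let us begin with the drawing, because it already tells us a good deal. On the left, C7 carries a cyclopropane ring, a ring of three carbons, and is joined by a triple bond to N5. N5 bears a formal positive charge and is bonded to O1, which bears a formal negative charge. In the other partner, C4 carries one hydrogen and a methoxymethyl group, and a double bond joins it to S6.

Now look at the right-hand side. The cyclopropane ring still stands on C7, the methoxymethyl group still stands on C4, and the formal charges are gone. Two bonds form: C7-S6 and O1-C4. S6-C4 drops to a single bond, and C7-N5 is drawn as a double bond on this side. With the two new bonds, C4, O1, N5, C7 and S6 make up one ring of five atoms, in which S6 stands between C4 and C7, and O1 stands between C4 and N5. C4 then carries its hydrogen, the methoxymethyl group, O1 and S6, and the drawing gives it a defined configuration.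

The step drawn here, read from left to right, is a 1,3-dipolar cycloaddition of a nitrile oxide to a thiocarbonyl group.

Two conventions hold from here on. Energies are given in electronic energy at B3LYP-D3(BJ)/def2-SVP in the gas phase and a barrier is counted from the complex of the two partners, unless something else is named. For the bonds, the bond orders are of Wiberg's kind, in the IAO basis.

Now take the pairs of atoms that the drawing says must join, C7 with S6 and O1 with C4. 4% of the way along the stretch of the path in which the bonds change, the electronic energy at B3LYP-D3(BJ)/def2-SVP in the gas phase lies 2.6 kcal/mol above the complex of the two partners; C7-S6 measures 2.84 Å (bond order 0.06), O1-C4 measures 2.55 Å (0.09).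

That brings us to your first question: where does the transition state lie? 35% of the stretch of the path in which the bonds change lies before the transition state.

And how high is it? The climb to it comes out as a 6.0 kcal/mol barrier in electronic energy above the complex of the two partners at B3LYP-D3(BJ)/def2-SVP in the gas phase. Beside that stands a 7.8 kcal/mol barrier in electronic energy above the complex of the two partners at ωB97M-V/def2-TZVP//B3LYP-D3(BJ)/def2-SVP in the gas phase.

How far have the bond changes come at that point? Judged by how far the bond changes have come at the transition state, 25% on average (under 40% early, over 60% late), the transition state is early; the per cent of the stretch says where it lies on the way, which is another measure. The path has a single stage.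

Now return to C7-S6 and O1-C4, the two bonds that the drawing adds. 97% of the way along the stretch of the path in which the bonds change, the electronic energy at B3LYP-D3(BJ)/def2-SVP in the gas phase lies 30.5 kcal/mol below the complex of the two partners; C7-S6 measures 1.91 Å (bond order 0.95), O1-C4 measures 1.50 Å (0.90). The path goes on beyond the point at 97% of that stretch: the energy there is still 5.2 kcal/mol above the minimum at the product end of the path. The step as a whole comes to a -35.7 kcal/mol reaction energy in electronic energy between the minima at the two ends of the path at B3LYP-D3(BJ)/def2-SVP in the gas phase.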